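What barrier and what transition state belong to the step `[F:8][C:2][F:7].CCCC(C)(C)[C:4]#[CH:3]>>CCCC(C)(C)[C:4]1=[CH:3][C@:2]1([F:8])[F:7]`? The forecaster could see the structures, the bonds that change, the level, the medium and what was asked; it could see no number of the calculation. The step drawn here, read from left to right, is an addition of a singlet carbene to an alkyne (a cyclopropene forms). Partner A is `[F:8][C:2][F:7]`, which bears C2, F7 and F8, and partner B is `[CH:3]#[C:4]C(C)(C)CCC`, which bears C3 and C4.

Read from the drawing, C3 is the terminal carbon of the triple bond and bears the hydrogen. C4 is the inner carbon and bears a quaternary carbon with two methyl groups and a propyl chain. C2 is the carbene carbon and bears the two fluorines F7 and F8. Two bonds form, C2-C3 and C2-C4, and a three-membered ring closes on C2, C3 and C4. C3-C4 is drawn triple in partner B and double in the product.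

The forecaster reasoned that the lone pairs of the two fluorines would temper the empty orbital of the carbene. It concluded that partner A should be electrophilic but comparatively tame. The forecaster thought that a triple bond would be somewhat less receptive than the double bond of an alkene. The forecaster inferred a figure for the barrier from these two points. The forecaster argued that the carbene would approach the unsubstituted terminus C3. It reasoned that the positive charge developing during the approach would be better borne by C4, next to the quaternary carbon. It expected C2-C3 to be the shorter and more advanced bond at the transition state, and it expected C2-C4 to be the longer one. The forecaster also reasoned that a strongly exothermic step with a reactive carbene should pass through an early transition state. Both forming bonds should then still be long beside the lengths they would reach in the product. The forecaster inferred a length for each bond from this picture.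

The answer turns to the calculation now, beginning with the energies. Unless the sentence names something else, read every energy as electronic energy at ωB97M-V/def2-TZVP on geometries from B3LYP-D3(BJ)/def2-SVP in the gas phase and every barrier as measured from the separated molecules. The calculation places the HOMO of partner B at -7.2 eV at B3LYP-D3(BJ)/def2-SVP and the LUMO of partner A at -2.4 eV at B3LYP-D3(BJ)/def2-SVP. Between the frontier orbitals of the two partners, the gap from the HOMO of partner B to the LUMO of partner A at B3LYP-D3(BJ)/def2-SVP, 4.9 eV, is smaller than the gap from the HOMO of partner A to the LUMO of partner B at B3LYP-D3(BJ)/def2-SVP, 9.5 eV. For the step as a whole the calculation gives a -51.4 kcal/mol reaction energy at ωB97M-V/def2-TZVP//B3LYP-D3(BJ)/def2-SVP in the gas phase, in electronic energy, between the separate, relaxed molecules of the two sides.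

How high does the saddle point lie above the two partners? The barrier in electronic energy above the separated molecules in the gas phase, always with the saddle point and the minima on both sides as optimised at B3LYP-D3(BJ)/def2-SVP, comes to 4.1 kcal/mol at B3LYP-D3(BJ)/def2-SVP, 2.7 kcal/mol at B3LYP-D3(BJ)/6-31G(d), 2.6 kcal/mol at PBE0-D3(BJ)/def2-SVP, 10.5 kcal/mol at ωB97X-D/def2-TZVP and 11.0 kcal/mol at ωB97M-V/def2-TZVP. The blind forecast of 12.0 kcal/mol for the barrier in electronic energy above the separated molecules at ωB97M-V/def2-TZVP//B3LYP-D3(BJ)/def2-SVP in the gas phase proved 1.0 kcal/mol too high, which counts as a hit.

Now the path between the two ends. The path has a single stage, and its saddle point carries a single imaginary frequency of 374i cm-1.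

On the C3 side the calculation shows C2-C3 at 1.45 Å at the product end of the path and C2-C3 at 2.50 Å at the transition state. The forecast of 2.20 Å for C2-C3 proved 0.30 Å too short. The C4 side has C2-C4 at 1.45 Å at the product end of the path and C2-C4 at 1.96 Å at the transition state. The forecast of 2.50 Å for C2-C4 proved 0.54 Å too long. Set side by side, C2-C3 at the transition state, 2.50 Å, is longer than C2-C4, 1.96 Å.

Now the imaginary mode itself. Of the stretching of the two forming bonds in the imaginary mode, C2-C3 makes up 23%. Of the stretching of the two forming bonds in the imaginary mode, C2-C4 makes up 77%.

Then the bonding at the transition state. By bond order is meant the Wiberg bond order in the IAO basis, by charge the IAO charge, at B3LYP-D3(BJ)/def2-SVP. The optimised structure carries a C2-C3 bond order of 0.35 at the transition state and a C2-C4 bond order of 0.40, and the old triple bond stands at a C3-C4 bond order of 2.47. The bonds to fluorine show an F8-C2 bond order of 1.05 and a C2-F7 bond order of 1.06. C2-C3 has covered 33% of the way to its product bond order, and C2-C4 has covered 40% of the way to its product bond order. Alongside that, the two forming bonds have made 36% of their change in bond order on average, with a synchronicity of 0.91 at the transition state. The blind forecast that the transition state would be early holds: this is an early transition state.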